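Let us start with what stands on the board. The reactant `C[CH:9]1[CH2:4][C:1](=O)C(=O)N[CH2:8]1` is a six-membered ring. C1 is a ketone carbon, and its ring neighbour on one side is the amide carbonyl carbon, which in turn is bonded to the nitrogen. On the other side of C1 sits the methylene C4. C4 is bonded to C9, the ring carbon that bears the methyl group, and C9 is bonded to the methylene C8, which is attached to the nitrogen. The products are propene, `C[CH:9]=[CH2:4]`, and a four-membered ring, `O=C1N[CH2:8][C:1]1=O`, which keeps both carbonyl groups and the nitrogen.

Which bonds have to change? C9-C8 breaks, C4-C1 breaks, and C8-C1 forms, so C8 passes from C9 over to C1 and the remaining ring contracts. C9-C4 rises to a double bond and becomes the alkene of propene. The four reacting atoms C1, C4, C9 and C8 make up the ring at the transition state.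

Before we look at any number, we retell what a forecaster made of these structures alone. The forecaster reasoned that a carbon-carbon single bond is traded for a pi bond and an uncomfortable small ring with two adjacent carbonyl groups. It reasoned that C8 carries nothing to help it migrate (a mistake, since C8 bears the amide nitrogen, whose lone pair can stabilise cationic or radical character there), and that the carbonyl pi system at C1 must reorganise to receive it. The barrier should therefore be very high. The forecaster judged the products to lie well above the reactant, so the transition state should come late. On the sequence, it expected the breaking bonds to loosen at the outset, so that C9-C8 would change before C8-C1. The forecaster pictured the path in two stages, a stage of breaking that would give way to a stage of forming.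

Now we walk the path from the reactant end. Two conventions come with us: unless something else is named, an energy here is an electronic energy at B3LYP-D3(BJ)/def2-SVP in the gas phase, and a barrier is counted from the minimum at the reactant end of the path. Also, the charges are IAO charges and the bond orders are of Wiberg's kind, in the IAO basis.

What do the three changing bonds look like near the start of the stretch? In the calculation, 3% into the stretch of the path in which the bonds change, the electronic energy at B3LYP-D3(BJ)/def2-SVP in the gas phase stands at 35.9 kcal/mol above the minimum at the reactant end of the path; C8-C1 is 2.39 Å long (bond order 0.03), C9-C8 is 1.91 Å long (0.87), C4-C1 is 1.51 Å long (0.96).

The next thing to look for is the top of the climb. The saddle point gives a barrier of 91.3 kcal/mol in electronic energy above the minimum at the reactant end of the path at B3LYP-D3(BJ)/def2-SVP in the gas phase. The same geometry at the second level shows a barrier of 94.9 kcal/mol in electronic energy above the minimum at the reactant end of the path at ωB97M-V/def2-TZVP//B3LYP-D3(BJ)/def2-SVP in the gas phase. On the height, the blind forecast of 88.0 kcal/mol for the barrier in electronic energy above the minimum at the reactant end of the path at B3LYP-D3(BJ)/def2-SVP in the gas phase was 3.3 kcal/mol too low.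

Where on the stretch does this top lie? The transition state comes at 58% of the stretch of the path in which the bonds change. The blind forecast that the transition state would be late does not hold: judged by how far the bond changes have come, the transition state is central.

Do the two breaking bonds go together or one after the other? The computed bond orders say that along the path C9-C8 changes before C4-C1. As for the bond that forms and the bond that C8 gives up, the blind forecast that C9-C8 would change before C8-C1 along the path has the numbers leaning in its favour: the bond orders near both ends of the stretch put C9-C8 ahead, though not by enough on every measure for a firm call. Concerning the overall shape of the path: the forecast that the path would run in two stages does not hold: along the path the bonds change in one stage.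

What remains is to see where the atoms stand near the product end, with the small ring almost closed and propene leaving. There, 97% into the stretch of the path in which the bonds change, the electronic energy at B3LYP-D3(BJ)/def2-SVP in the gas phase stands at 61.9 kcal/mol above the minimum at the reactant end of the path; C8-C1 is 1.61 Å long (bond order 0.87), C9-C8 is 2.72 Å long (0.01), C4-C1 is 2.27 Å long (0.13).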